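Before any energy is quoted, what do the drawn structures themselves say? In `NC(C/[CH:4]=[CH:7]\[OH:9])[N:3]=[CH2:1]` the hydroxyl group O9-H9 sits on C7, and C7 is doubly bonded to C4. A methylene group links C4 to a carbon that bears an amino group and the nitrogen N3. N3 in turn is doubly bonded to the terminal methylene carbon C1. In `NC1C[CH:4]([CH:7]=[O:9])[CH2:1][NH:3]1` C4 is joined to C1, so a five-membered ring has closed, N3 carries the former H9, and C7 with O9 has become an aldehyde group hanging from C4.

Which bonds must change to get from one drawing to the other? C4-C1 forms. N3-H9 forms. O9-H9 breaks. C7-C4 drops to a single bond, C7-O9 rises to a double bond, and C1-N3 drops to a single bond. At the saddle point the reacting atoms form a ring of six atoms.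

What has to be fixed before a barrier means anything? The level, the medium, the kind of energy and the starting point of the count. They are these: what follows is electronic energy at B3LYP-D3(BJ)/def2-SVP in the gas phase wherever nothing else is named, with each barrier counted from the minimum at the reactant end of the path. The saddle point and the minima on both sides were optimised at B3LYP-D3(BJ)/def2-SVP, and every other level named below is a single point on those geometries.

How does the barrier move when the level changes? One part of the geometry's own level can be taken out and looked at alone: at B3LYP-D3(BJ)/def2-SVP, in electronic energy, the D3(BJ) dispersion term lowers the barrier, counted from the minimum at the reactant end of the path, by 1.7 kcal/mol. What does the step to another level with another basis set do? For the next level in line, going from B3LYP-D3(BJ)/def2-SVP to M06-2X/def2-TZVP//B3LYP-D3(BJ)/def2-SVP, in electronic energy in the gas phase, raises the barrier, counted from the minimum at the reactant end of the path, by 3.8 kcal/mol. And the remaining one? There, going from B3LYP-D3(BJ)/def2-SVP to ωB97M-V/def2-TZVP//B3LYP-D3(BJ)/def2-SVP, in electronic energy in the gas phase, raises the barrier, counted from the minimum at the reactant end of the path, by 3.7 kcal/mol.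

With the shifts told, how high does the barrier itself stand at each level? Side by side, on the geometries optimised at B3LYP-D3(BJ)/def2-SVP, the saddle point's and those of the minima on both sides, the barrier in electronic energy above the minimum at the reactant end of the path in the gas phase comes to 17.4 kcal/mol at B3LYP-D3(BJ)/def2-SVP, 19.1 kcal/mol at B3LYP/def2-SVP, 21.2 kcal/mol at M06-2X/def2-TZVP and 21.1 kcal/mol at ωB97M-V/def2-TZVP.

One question is left: where does the product minimum lie against the reactant minimum, and does that number move with the level too? The geometry's own level yields a -16.5 kcal/mol reaction energy in electronic energy between the minima at the two ends of the path at B3LYP-D3(BJ)/def2-SVP in the gas phase. Taking the dispersion term away leaves a -15.4 kcal/mol reaction energy in electronic energy between the minima at the two ends of the path at B3LYP/def2-SVP//B3LYP-D3(BJ)/def2-SVP in the gas phase. The third level returns a -16.7 kcal/mol reaction energy in electronic energy between the minima at the two ends of the path at M06-2X/def2-TZVP//B3LYP-D3(BJ)/def2-SVP in the gas phase. The list closes with a -19.1 kcal/mol reaction energy in electronic energy between the minima at the two ends of the path at ωB97M-V/def2-TZVP//B3LYP-D3(BJ)/def2-SVP in the gas phase.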